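`COC(=O)[C:5](C#N)=[N+:8]=[N-:2].CC(=O)N[CH:3]=[CH2:6]`

Five atoms make the ring at the saddle point, and every bond that matters here lies in it: C5, N8, N2, C3, C6. Going through the partners: `COC(=O)[C:5](C#N)=[N+:8]=[N-:2]` supplies C5, N8 and N2. C5 carries the ester group and the cyano group, N8 is bonded to C5, and N2 is the terminal nitrogen. The other partner, `[CH2:6]=[CH:3]NC(C)=O`, supplies C3, which carries the amide nitrogen, and C6, the methylene end. Two bonds form: C5-C6 and N2-C3. C5-N8 drops to a single bond, and C6-C3 drops to a single bond. The product `COC(=O)[C@@:5]1(C#N)[CH2:6][C@@H:3](NC(C)=O)[N:2]=[N:8]1` is a five-membered ring with both the ester group and the cyano group on C5.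

The saddle point and the minima on both sides were optimised at B3LYP-D3(BJ)/def2-SVP in gas phase. Every other level in these notes is a single point on those geometries. Open questions for me: how far does the barrier differ from level to level, how high is it at each one, and what happens to the reaction energy? Unless something else is named, an energy here is an electronic energy at B3LYP-D3(BJ)/def2-SVP in the gas phase, and a barrier is counted from the separated molecules.

Shifts first. Two names carry the stem of the geometry's own name, and I take those to begin with. First on my way through, set against B3LYP-D3(BJ)/def2-SVP, B3LYP/6-31G(d)//B3LYP-D3(BJ)/def2-SVP raises the barrier, counted from the separated molecules, by 9.2 kcal/mol, both in electronic energy in the gas phase. Keeping the name of the geometry's own level and changing the basis set, set against B3LYP-D3(BJ)/def2-SVP, B3LYP-D3(BJ)/def2-TZVP//B3LYP-D3(BJ)/def2-SVP raises the barrier, counted from the separated molecules, by 5.1 kcal/mol, both in electronic energy in the gas phase. Keeping the basis set and changing the name in front, set against B3LYP-D3(BJ)/def2-SVP, PBE0-D3(BJ)/def2-SVP//B3LYP-D3(BJ)/def2-SVP moves the barrier, counted from the separated molecules, by 0.2 kcal/mol, which counts as about the same, both in electronic energy in the gas phase. The remaining two levels share a basis set with each other. For the first of them, set against B3LYP-D3(BJ)/def2-SVP, M06-2X/6-311+G(d,p)//B3LYP-D3(BJ)/def2-SVP raises the barrier, counted from the separated molecules, by 5.2 kcal/mol, both in electronic energy in the gas phase. For the second, set against B3LYP-D3(BJ)/def2-SVP, ωB97X-D/6-311+G(d,p)//B3LYP-D3(BJ)/def2-SVP raises the barrier, counted from the separated molecules, by 6.7 kcal/mol, both in electronic energy in the gas phase.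

Now the heights themselves, in the same order, beginning where the geometry was found. There the calculation gives a barrier in electronic energy above the separated molecules at B3LYP-D3(BJ)/def2-SVP in the gas phase that comes to 14.6 kcal/mol. The first single point has a barrier in electronic energy above the separated molecules at B3LYP/6-31G(d)//B3LYP-D3(BJ)/def2-SVP in the gas phase that comes to 23.8 kcal/mol. Next stands a barrier in electronic energy above the separated molecules at B3LYP-D3(BJ)/def2-TZVP//B3LYP-D3(BJ)/def2-SVP in the gas phase that comes to 19.6 kcal/mol. The third single point brings a barrier in electronic energy above the separated molecules at PBE0-D3(BJ)/def2-SVP//B3LYP-D3(BJ)/def2-SVP in the gas phase that comes to 14.8 kcal/mol. The pair with the shared basis set comes after that, starting with a barrier in electronic energy above the separated molecules at M06-2X/6-311+G(d,p)//B3LYP-D3(BJ)/def2-SVP in the gas phase that comes to 19.8 kcal/mol. Its partner level has a barrier in electronic energy above the separated molecules at ωB97X-D/6-311+G(d,p)//B3LYP-D3(BJ)/def2-SVP in the gas phase that comes to 21.2 kcal/mol.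

Then the other end of the step: the two partners on one side, the closed ring on the other, with the two new bonds in place. How much energy separates them at each level? The geometry's own level gives a -23.7 kcal/mol reaction energy in electronic energy between the separate, relaxed molecules of the two sides at B3LYP-D3(BJ)/def2-SVP in the gas phase. The first single point has a -20.1 kcal/mol reaction energy in electronic energy between the separate, relaxed molecules of the two sides at B3LYP/6-31G(d)//B3LYP-D3(BJ)/def2-SVP in the gas phase. Next stands a -18.7 kcal/mol reaction energy in electronic energy between the separate, relaxed molecules of the two sides at B3LYP-D3(BJ)/def2-TZVP//B3LYP-D3(BJ)/def2-SVP in the gas phase. The third single point brings a -31.0 kcal/mol reaction energy in electronic energy between the separate, relaxed molecules of the two sides at PBE0-D3(BJ)/def2-SVP//B3LYP-D3(BJ)/def2-SVP in the gas phase. The shared basis set comes last, first with a -27.9 kcal/mol reaction energy in electronic energy between the separate, relaxed molecules of the two sides at M06-2X/6-311+G(d,p)//B3LYP-D3(BJ)/def2-SVP in the gas phase, and then with a -28.4 kcal/mol reaction energy in electronic energy between the separate, relaxed molecules of the two sides at ωB97X-D/6-311+G(d,p)//B3LYP-D3(BJ)/def2-SVP in the gas phase.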